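`COC[N:2]=[N+:5]=[N-:9].COC(=O)OC[C:6]#[CH:7]`

Both reactions start from the same partner, `C#CCOC(=O)OC`, and both join it to the same chain of three nitrogens, N2, N5 and N9. The methoxymethyl member serves as the drawing for the pair: `COC[N:2]=[N+:5]=[N-:9].COC(=O)OC[C:6]#[CH:7]>>COC[n:2]1[n:5][n:9][cH:7][c:6]1COC(=O)OC`. In each reaction two new bonds form, N2-C6 and N9-C7, and the chain and the triple bond C6-C7 end up in one ring of five atoms. The carbonate side chain stays on C6, and C7 keeps its hydrogen.

What differs is the group on N2: methoxymethyl in `COC[N:2]=[N+:5]=[N-:9]`, methyl in `C[N:2]=[N+:5]=[N-:9]`. N2 gains a bond in the reaction, and the varied group sits directly on that atom. In the methoxymethyl group an oxygen stands one carbon away from N2. The products, `COCn1nncc1COC(=O)OC` and `COC(=O)OCc1cnnn1C`, place the varied group on the ring nitrogen beside the carbon that bears the side chain.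

Three questions are open. What happens to the barrier? How do the two new bonds stand at each transition state? What charge does N2 carry there?

For the energies, what follows is electronic energy at ωB97M-V/def2-TZVP on geometries from B3LYP-D3(BJ)/def2-SVP in the gas phase, with each barrier counted from the separated molecules, wherever nothing else is named. In the calculation, going from the methyl member to the methoxymethyl member lowers the barrier in electronic energy above the separated molecules at ωB97M-V/def2-TZVP//B3LYP-D3(BJ)/def2-SVP in the gas phase by 1.6 kcal/mol, from 18.1 kcal/mol to 16.5 kcal/mol.

Now to the two transition states. Charges are IAO charges and bond orders are Wiberg bond orders in the IAO basis, at B3LYP-D3(BJ)/def2-SVP. Take N2-C6 now, the bond that closes on the changed atom, and set N9-C7, at the other end of the chain, beside it. N9-C7 and N2-C6 are about equally far along at the transition state of the methoxymethyl member, and at the transition state of the methyl member, N9-C7 and N2-C6 are about equally far along. Along the path, the transition state is early in both members. Set side by side, the two members are about the same in the share of its change in bond order that N2-C6 has made, the share of its change in bond order that N9-C7 has made, the charge on N9, the charge on C6 and the charge on C7, all at the transition state.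

The atom that bears the change offers one contrast: the charge on N2 at the transition state of the methoxymethyl member, -0.24 e, is more negative than that at the transition state of the methyl member, -0.21 e.

Where does the step end? The reaction energy in electronic energy between the separate, relaxed molecules of the two sides at ωB97M-V/def2-TZVP//B3LYP-D3(BJ)/def2-SVP in the gas phase for the methyl member, -78.3 kcal/mol, and that for the methoxymethyl member, -78.4 kcal/mol, are about the same.

One comparison of barriers closes the account: the barrier in electronic energy above the separated molecules at B3LYP-D3(BJ)/def2-SVP in the gas phase for the methoxymethyl member, 10.5 kcal/mol, is lower than that for the methyl member, 12.5 kcal/mol.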